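Start with the drawings. The dipole `CC(C)/[CH:9]=[S+:5]/[O-:8]` has an isopropyl group on C9, and S5 carries O8. Its partner in one reaction is the alkene `C1CC1[CH:4]=[CH2:3]`, and in the other it is the alkene `CC(C)O[CH:4]=[CH2:3]`. In both alkenes C3 is a bare methylene end, and all the difference stands on C4: a carbon of the cyclopropyl ring is bonded to it in one, and in the other an oxygen that carries the isopropyl unit. As drawn, the cyclopropyl member runs `CC(C)/[CH:9]=[S+:5]/[O-:8].C1CC1[CH:4]=[CH2:3]>>CC(C)[C@H:9]1[S:5][O:8][C@H:4](C2CC2)[CH2:3]1` and the isopropoxy member runs `CC(C)/[CH:9]=[S+:5]/[O-:8].CC(C)O[CH:4]=[CH2:3]>>CC(C)O[C@H:4]1[O:8][S:5][C@H:9](C(C)C)[CH2:3]1`. C9 joins C3 and O8 joins C4, so C9-C3 and O8-C4 are the two new bonds. C9-S5 drops to a single bond, and so does C3-C4. The product ring holds five atoms. The changed group therefore sits directly on an atom that gains a bond, and everything else in the two reactions is identical.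

The forecaster reasoned that C9 would be the electron-poor end of the dipole and O8 the electron-rich end. It expected the best partner to be an alkene with a nucleophilic C3 and an electrophilic C4. The forecaster argued that the oxygen lone pair of the isopropoxy group would push density onto C3 and leave C4 able to accept O8. A cyclopropyl group was thought to be a much weaker donor that had no lone pair to hand over. The forecaster concluded that the isopropoxy member would have the lower barrier, and it guessed a size for the gap as well.

Unless something else is named, an energy here is an electronic energy at ωB97M-V/def2-TZVP on geometries from B3LYP-D3(BJ)/def2-SVP in the gas phase, and a barrier is counted from the separated molecules. Each member's transition state is the exo one; the endo paths are not compared here. The direction of the effect: the blind forecast that the isopropoxy member would have the lower barrier holds: the barrier in electronic energy above the separated molecules at ωB97M-V/def2-TZVP//B3LYP-D3(BJ)/def2-SVP in the gas phase for the isopropoxy member, 14.1 kcal/mol, is lower than that for the cyclopropyl member, 18.8 kcal/mol. The blind forecast of 3.5 kcal/mol for the gap by which the isopropoxy member would lie below the other, both barriers taken in electronic energy above the separated molecules at ωB97M-V/def2-TZVP//B3LYP-D3(BJ)/def2-SVP in the gas phase, came out 1.2 kcal/mol too small, which counts as a hit. Set side by side in the calculation, the barrier in electronic energy above the separated molecules at ωB97M-V/def2-TZVP//B3LYP-D3(BJ)/def2-SVP in the gas phase of the isopropoxy member lies 4.7 kcal/mol below that of the cyclopropyl member.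

Now the two transition states. By bond order is meant the Wiberg bond order in the IAO basis, by charge the IAO charge, at B3LYP-D3(BJ)/def2-SVP. The transition state is early in both members. How far have the two new bonds come? The mean share of their change in bond order that the two forming bonds have made at the transition state of the cyclopropyl member, 35%, is larger than that at the transition state of the isopropoxy member, 29%. Bond by bond, at the transition state of the isopropoxy member, C9-C3 is further along than O8-C4. How evenly do they change? The synchronicity at the transition state of the isopropoxy member, 0.63, is smaller than that at the transition state of the cyclopropyl member, 0.75.

Where does each reaction end? In the calculation, the reaction energy in electronic energy between the separate, relaxed molecules of the two sides at ωB97M-V/def2-TZVP//B3LYP-D3(BJ)/def2-SVP in the gas phase for the cyclopropyl member, -36.9 kcal/mol, is higher than that for the isopropoxy member, -41.4 kcal/mol.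

Back at the transition states, the charges are worth reading atom by atom, starting from the atom that carries the changed group: the charge on C4 at the transition state of the cyclopropyl member, -0.05 e, is more negative than that at the transition state of the isopropoxy member, 0.14 e. At the methylene end of the alkene, the charge on C3 at the transition state of the cyclopropyl member, -0.30 e, is more positive than that at the transition state of the isopropoxy member, -0.35 e. On the dipole carbon, the charge on C9 at the transition state of the cyclopropyl member, -0.26 e, and that at the transition state of the isopropoxy member, -0.26 e, are about the same. That leaves the oxygen of the dipole: the charge on O8 at the transition state of the cyclopropyl member, -0.76 e, is more positive than that at the transition state of the isopropoxy member, -0.81 e.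

Does the charge on O8 at the transition state go along with the barrier here?

In this pair the lower barrier in electronic energy above the separated molecules at ωB97M-V/def2-TZVP//B3LYP-D3(BJ)/def2-SVP in the gas phase goes with the more negative charge on O8 at the transition state.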